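How high is the barrier of the step `CC(=O)[CH:6]=[N+:2]=[N-:8].C[C:4]#[C:3]C1CCCC1>>CC(=O)[C@@H:6]1[N:2]=[N:8][C:3](C2CCCC2)=[C:4]1C`, and how does that number depend on the kind of energy and on the point from which it is counted? The diazo carbon C6 carries an acetyl group and one hydrogen, and it is bound to N2, which is bound to the terminal N8. On the alkyne, C4 carries a methyl group and C3 carries a cyclopentyl group. Two bonds form, C6-C4 and N8-C3, so a five-membered ring closes that holds N2 and N8 as neighbours. C6-N2 drops to a single bond, and the triple bond C4-C3 becomes a double bond.

The step drawn here, read from left to right, is a 1,3-dipolar cycloaddition of a diazo compound to an alkyne.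

The forecaster reasoned that two alkyl groups on the alkyne and a ketone conjugated with the diazo unit should push the barrier up. The forecaster judged that turning two pi bonds into two sigma bonds should release much energy, and that the lost conjugation between the diazo group and the ketone should temper the release.

The answer needs a convention: unless something else is named, barriers are counted from the separated molecules and given in electronic energy, in the gas phase, at ωB97M-V/def2-TZVP//B3LYP-D3(BJ)/def2-SVP. On that footing the calculation finds a barrier that comes to 19.7 kcal/mol in electronic energy above the separated molecules at ωB97M-V/def2-TZVP//B3LYP-D3(BJ)/def2-SVP in the gas phase. The blind forecast of 23.0 kcal/mol for the barrier in electronic energy above the separated molecules at ωB97M-V/def2-TZVP//B3LYP-D3(BJ)/def2-SVP in the gas phase proved 3.3 kcal/mol too high.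

The kinds of energy now follow one another. Zero-point energy is the vibrational energy that a molecule keeps even at absolute zero. Including it yields a barrier that comes to 20.8 kcal/mol in electronic energy with zero-point energy above the separated molecules at ωB97M-V/def2-TZVP//B3LYP-D3(BJ)/def2-SVP in the gas phase. Enthalpy brings a barrier that comes to 20.3 kcal/mol in enthalpy above the separated molecules at ωB97M-V/def2-TZVP//B3LYP-D3(BJ)/def2-SVP in the gas phase. The free-energy count opens with a barrier that comes to 34.6 kcal/mol in free energy (harmonic, 1 atm) above the separated molecules at ωB97M-V/def2-TZVP//B3LYP-D3(BJ)/def2-SVP in the gas phase. The treatment of the low modes comes next, with a barrier that comes to 34.9 kcal/mol in free energy (low modes after Grimme, 1 atm) above the separated molecules at ωB97M-V/def2-TZVP//B3LYP-D3(BJ)/def2-SVP in the gas phase. Changing the standard state gives a barrier that comes to 32.7 kcal/mol in free energy (harmonic, 1 M) above the separated molecules at ωB97M-V/def2-TZVP//B3LYP-D3(BJ)/def2-SVP in the gas phase. With the low modes treated as well, the saddle point stands at a barrier that comes to 33.0 kcal/mol in free energy (low modes after Grimme, 1 M) above the separated molecules at ωB97M-V/def2-TZVP//B3LYP-D3(BJ)/def2-SVP in the gas phase.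

So far every count has begun at the separated molecules. The other zero is the complex that the two partners form at the reactant end of the path. From there the climb is a barrier that comes to 25.7 kcal/mol in electronic energy above the complex of the two partners at ωB97M-V/def2-TZVP//B3LYP-D3(BJ)/def2-SVP in the gas phase. The same zero carries a barrier that comes to 27.7 kcal/mol in free energy (low modes after Grimme, 1 M) above the complex of the two partners at ωB97M-V/def2-TZVP//B3LYP-D3(BJ)/def2-SVP in the gas phase.

Where does the step lead? The path ends with a -41.9 kcal/mol reaction energy in electronic energy between the minima at the two ends of the path at ωB97M-V/def2-TZVP//B3LYP-D3(BJ)/def2-SVP in the gas phase. The geometry level shows a -37.2 kcal/mol reaction energy in electronic energy between the minima at the two ends of the path at B3LYP-D3(BJ)/def2-SVP in the gas phase. The two sides show a -49.9 kcal/mol reaction energy in electronic energy between the separate, relaxed molecules of the two sides at ωB97M-V/def2-TZVP//B3LYP-D3(BJ)/def2-SVP in the gas phase. The blind forecast of -40.0 kcal/mol for the reaction energy in electronic energy between the separate, relaxed molecules of the two sides at ωB97M-V/def2-TZVP//B3LYP-D3(BJ)/def2-SVP in the gas phase proved 9.9 kcal/mol too high.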